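I start with what is drawn. The azide `C=C[N:4]=[N+:2]=[N-:3]` carries a vinyl group on N4. N2 stands in the middle of the chain, and N3 is the terminal nitrogen with nothing on it. The alkene `[CH2:6]=[C:7](C)C1CC1` has a methyl group and a cyclopropyl group on C7. Its other carbon, C6, is a plain methylene end.

Two atoms at each end of two short chains, so I see two ways to join them. On one path N4-C6 forms and N3-C7 forms: `C=C[N:4]=[N+:2]=[N-:3].C[C:7](C1CC1)=[CH2:6]>>C=C[N:4]1[N:2]=[N:3][C@@:7](C)(C2CC2)[CH2:6]1`. I call this the substituted carbon at terminal nitrogen path. Its product is `C=C[N:4]1[CH2:6][C@:7](C)(C2CC2)[N:3]=[N:2]1`, with C7 next to N3 and the vinyl-bearing N4 next to the methylene carbon C6. On the other path N4-C7 forms and N3-C6 forms: `C=C[N:4]=[N+:2]=[N-:3].C[C:7](C1CC1)=[CH2:6]>>C=C[N:4]1[N:2]=[N:3][CH2:6][C@:7]1(C)C1CC1`. This is the substituted carbon at substituted nitrogen path. Its product is `C=C[N:4]1[N:2]=[N:3][CH2:6][C@:7]1(C)C1CC1`, with C7 next to N4. Each product is a ring of five atoms. On both paths C6-C7 drops to a single bond, and N4-N2 drops to a single bond. The fork is only a matter of orientation.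

Which orientation, from the structures alone? The forecaster reasoned that the methyl and cyclopropyl groups on C7 would push electron density into the double bond. It reasoned that the filled orbital of the alkene and the empty orbital of the azide would control the pairing. The forecaster expected the biggest lobe of the empty orbital on N3 and the biggest lobe of the filled orbital on C6. Matching those lobes should bring N3 to C6 and N4 to C7. The forecaster argued that positive character would then build at C7, and it reasoned that the cyclopropyl group should support it there. In the rival orientation positive character would be left on C6 with nothing to hold it. The forecaster judged that the contact between the vinyl group and the groups on C7 would count for less than these effects. The forecaster expected that the substituted carbon at substituted nitrogen path would have the lower barrier. It also guessed a size for the gap between the two barriers.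

Here the level is ωB97M-V/def2-TZVP//B3LYP-D3(BJ)/def2-SVP in the gas phase, energies are told in electronic energy and a barrier is measured from the separated molecules, save where something else is named. Concerning the two barriers, the blind forecast that the substituted carbon at substituted nitrogen path would have the lower barrier holds: the barrier in electronic energy above the separated molecules at ωB97M-V/def2-TZVP//B3LYP-D3(BJ)/def2-SVP in the gas phase on the substituted carbon at substituted nitrogen path, 19.7 kcal/mol, is lower than that on the substituted carbon at terminal nitrogen path, 21.7 kcal/mol. The blind forecast of 2.0 kcal/mol for the gap by which the substituted carbon at substituted nitrogen path would lie below the other, both barriers taken in electronic energy above the separated molecules at ωB97M-V/def2-TZVP//B3LYP-D3(BJ)/def2-SVP in the gas phase, came out exactly right, which counts as a hit.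

Now I walk each path to its saddle point. On both, the reacting atoms form a ring of five atoms at the transition state. The charges are IAO charges and the bond orders are of Wiberg's kind, in the IAO basis, at B3LYP-D3(BJ)/def2-SVP. I take N4-C6 and N3-C7 now. N4-C6 at the transition state of the substituted carbon at terminal nitrogen path, 2.16 Å, and N3-C7, 2.15 Å, are about the same. Then I turn to the other pair of new bonds, N4-C7 and N3-C6. N4-C7 at the transition state of the substituted carbon at substituted nitrogen path, 2.24 Å, is longer than N3-C6, 2.10 Å. Where do these saddle points stand along their paths? The transition state is early in both paths.

Time to commit on the fork. The barrier in electronic energy above the separated molecules at ωB97M-V/def2-TZVP//B3LYP-D3(BJ)/def2-SVP in the gas phase of the substituted carbon at terminal nitrogen path lies 2.0 kcal/mol above that of the substituted carbon at substituted nitrogen path. The substituted carbon at substituted nitrogen path is favoured over the substituted carbon at terminal nitrogen path, of the paths computed.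

What differs between the two saddle points? I look at the nitrogen ends of the azide, one at a time. N4 is the atom with the vinyl group. The charge on N4 at the transition state of the substituted carbon at terminal nitrogen path, -0.17 e, is more positive than that at the transition state of the substituted carbon at substituted nitrogen path, -0.20 e. Next comes N3, the terminal nitrogen. The charge on N3 at the transition state of the substituted carbon at substituted nitrogen path, -0.14 e, and that at the transition state of the substituted carbon at terminal nitrogen path, -0.16 e, are about the same.

I go on to the two ring products. For these the calculation finds that the reaction energy in electronic energy between the separate, relaxed molecules of the two sides at ωB97M-V/def2-TZVP//B3LYP-D3(BJ)/def2-SVP in the gas phase on the substituted carbon at terminal nitrogen path, -34.9 kcal/mol, is lower than that on the substituted carbon at substituted nitrogen path, -30.3 kcal/mol. One pair of numbers remains, for the same two saddle points. In the calculation, the barrier in electronic energy above the separated molecules at B3LYP-D3(BJ)/def2-SVP in the gas phase on the substituted carbon at substituted nitrogen path, 12.8 kcal/mol, is lower than that on the substituted carbon at terminal nitrogen path, 15.0 kcal/mol.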